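`CS/[CH:1]=[CH:8]/[CH:3]=[CH2:9].C[N:7]=[O:4]`

A methylthio group sits on C1, one end of the diene chain in `CS/[CH:1]=[CH:8]/[CH:3]=[CH2:9].C[N:7]=[O:4]>>CS[C@H:1]1[CH:8]=[CH:3][CH2:9][O:4][N:7]1C`, and a methyl group sits on N7 of the nitroso partner. As drawn, from left to right, this step is a hetero-Diels-Alder reaction of a diene with a heterodienophile. The diene is a chain of four carbons, C1, C8, C3 and C9, with double bonds between C1 and C8 and between C3 and C9, joined by the single bond C8-C3. C1 bears the sulfur of the methylthio group and one hydrogen; C8 and C3 bear one hydrogen each; C9 is a methylene end with two hydrogens. Sulfur thus stands directly on a reacting carbon, and the other end of the chain carries no group beyond its hydrogens. The second molecule is nitrosomethane, in which N7 holds a methyl group and a double bond to O4, and O4 bears nothing else. Two bonds form: C1-N7 forms between the substituted end of the diene and nitrogen, and C9-O4 forms between the methylene end and oxygen. N7-O4 drops to a single bond. C1-C8 drops to a single bond, C3-C9 drops to a single bond, and C8-C3 rises to a double bond. At the saddle point the reacting atoms form a ring of six atoms, and its shape is exo. The product has a new six-membered ring holding nitrogen and oxygen side by side, with its one carbon-carbon double bond between C8 and C3; C1 now bears the methylthio group, a hydrogen and N7. Electronic energies in the gas phase, barriers from the separated molecules; both levels on geometries from B3LYP-D3(BJ)/def2-SVP. The barrier of this step: 19.2 kcal/mol at B3LYP/def2-SVP; 10.7 kcal/mol at B3LYP-D3(BJ)/def2-SVP; the move, -8.5 kcal/mol. Over 638 steps of the class, computed alike, that change has a median of -7.2 kcal/mol; its middle eight tenths run from -8.9 kcal/mol to -6.0 kcal/mol: this step lies inside that span. The barrier at B3LYP/def2-SVP with the class's median added came within 1.7 kcal/mol of the barrier at B3LYP-D3(BJ)/def2-SVP in eight of ten or more of these steps: allow for as much on a next step of the class. This step's own sum, 12.0 kcal/mol, misses its barrier at B3LYP-D3(BJ)/def2-SVP by 1.3 kcal/mol: within the allowance. With the geometries unchanged, a better level, ωB97M-V/def2-TZVP, gives this step a barrier of 20.4 kcal/mol.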